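One bond has to be made and one broken in `FC(F)(F)c1ccc(/[C:5]([CH3:1])=[CH:4]/[CH:3]=[O:6])cc1>>FC(F)(F)c1ccc([C:5](=[CH2:1])/[CH:4]=[CH:3]\[OH:6])cc1`: H1-O6 forms and H1-C1 breaks. In the drawing, H1 starts on the methyl carbon C1 and ends on the carbonyl oxygen O6. The atoms between them change their bonds as drawn. C1-C5 rises to a double bond, and C5-C4 drops to a single bond. C4-C3 rises to a double bond, and C3-O6 drops to a single bond. C3 carries a hydrogen of its own, so the carbonyl group in the reactant is an aldehyde. The aryl ring with its trifluoromethyl group stays on C5 on both sides of the arrow. As drawn, from left to right, this step is a [1,5] sigmatropic shift of hydrogen from a methyl group, cis to the carbonyl group, to the oxygen of an enone or enal, giving a dienol.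

That much comes from the drawing. A synthetic chemist then wants a number, and the word "barrier" needs pinning down. How high is the saddle point between these two minima? Counted from where, and with which method? Does the figure stay the same when the method changes and the structures stay put? And where does the step finish, relative to its start?

As a convention for everything below, unless something else is named, an energy here is an electronic energy at ωB97M-V/def2-TZVP on geometries from B3LYP-D3(BJ)/def2-SVP in the gas phase and a barrier is counted from the reactant at its lowest located minimum. This step has to clear a barrier of 28.3 kcal/mol at ωB97M-V/def2-TZVP//B3LYP-D3(BJ)/def2-SVP in the gas phase, in electronic energy, above the reactant at its lowest located minimum.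

That is one figure for one saddle point, and I treat it the way I treat a yield from a single run: I want the other runs beside it. The structures stay fixed, and the method for the energy changes. Level after level on the same structures (the saddle point and the minima on both sides, from B3LYP-D3(BJ)/def2-SVP), the barrier in electronic energy above the reactant at its lowest located minimum in the gas phase reads 26.3 kcal/mol at B3LYP-D3(BJ)/def2-SVP, 30.0 kcal/mol at B3LYP/6-31G(d), 24.5 kcal/mol at PBE0-D3(BJ)/def2-SVP, 28.6 kcal/mol at ωB97X-D/def2-TZVP and 28.3 kcal/mol at ωB97M-V/def2-TZVP.

Next comes each method against the one that supplied the geometries, taken one at a time. In electronic energy in the gas phase, the change from B3LYP-D3(BJ)/def2-SVP to B3LYP/6-31G(d)//B3LYP-D3(BJ)/def2-SVP raises the barrier, counted from the reactant at its lowest located minimum, by 3.7 kcal/mol. The second comparison runs the same way. In electronic energy in the gas phase, the change from B3LYP-D3(BJ)/def2-SVP to ωB97X-D/def2-TZVP//B3LYP-D3(BJ)/def2-SVP raises the barrier, counted from the reactant at its lowest located minimum, by 2.3 kcal/mol. The third comparison closes the set. In electronic energy in the gas phase, the change from B3LYP-D3(BJ)/def2-SVP to PBE0-D3(BJ)/def2-SVP//B3LYP-D3(BJ)/def2-SVP lowers the barrier, counted from the reactant at its lowest located minimum, by 1.8 kcal/mol.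

Now the other end of the arrow. The step ends at the dienol `[CH2:1]=[C:5](/[CH:4]=[CH:3]\[OH:6])c1ccc(C(F)(F)F)cc1`, with C1 as a methylene end and the former H1 on O6. The step shows a 9.7 kcal/mol reaction energy at B3LYP-D3(BJ)/def2-SVP in the gas phase, in electronic energy, between the minima at the two ends of the path. It also shows a 7.4 kcal/mol reaction energy at ωB97M-V/def2-TZVP//B3LYP-D3(BJ)/def2-SVP in the gas phase, in electronic energy, between the minima at the two ends of the path.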